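Bonds to make and break in `C[N:8](C)[C@H:6](O)[CH2:3][C:5](=O)O>>O[CH:6]=[CH2:3].C[N:8](C)[C:5](=O)O`: N8-C5 forms, C3-C5 breaks and C6-N8 breaks. The steps classed with this one are steps that start from one molecule, taken from two public data sets and computed anew; they share one pattern of bonds with it: a carbon-nitrogen bond forms, a carbon-carbon bond breaks, a carbon-nitrogen bond breaks and a carbon-carbon single bond becomes a double bond. For the class it counts which bonds change and which of them share an atom, nothing else in the molecule; no member has more than 10 non-hydrogen atoms.

The reactant `C[N:8](C)[C@H:6](O)[CH2:3][C:5](=O)O` is a three-carbon carboxylic acid. C5 is the acid carbon, with its carbonyl oxygen and its hydroxyl group. C3 is the methylene next to it, bearing two hydrogens and linking C5 to C6. C6, at the other end of the chain, is a stereocentre: it carries one hydrogen, a hydroxyl group and the nitrogen N8, and N8 bears two methyl groups and no hydrogen. At the saddle point the reacting atoms N8, C5, C3 and C6 form a ring of four atoms. Two molecules come out of the step. In vinyl alcohol `[CH2:3]=[CH:6]O`, C6-C3 rises to a double bond, C6 bears its hydroxyl group and one hydrogen, and C3 is a methylene end. In dimethylcarbamic acid `C[N:8](C)[C:5](=O)O`, N8-C5 is the new bond, and C5 now bears nitrogen in place of carbon.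

Geometries from B3LYP-D3(BJ)/def2-SVP; on them electronic energies in the gas phase, barriers from the minimum at the reactant end of the path. +3.6 kcal/mol: by so much this step's barrier moves from B3LYP-D3(BJ)/def2-SVP, 52.0 kcal/mol, to ωB97M-V/def2-TZVP, 55.6 kcal/mol. Its class, 419 steps computed alike, has a median of +3.8 kcal/mol for that change, with eight of ten from +0.7 kcal/mol to +7.7 kcal/mol: this step lies inside that span. The class moves by +3.8 kcal/mol in the median, by less than its allowance; on a single step the median may help or not; for a next step of this class computed alike, add the class's median to its barrier at B3LYP-D3(BJ)/def2-SVP and allow 3.9 kcal/mol either way for the barrier at ωB97M-V/def2-TZVP: the sum lay that near in eight of ten or more of the steps counted. This step's own barriers, 52.0 kcal/mol at B3LYP-D3(BJ)/def2-SVP and 55.6 kcal/mol at ωB97M-V/def2-TZVP, differ by 3.6 kcal/mol; with the median added the sum reads 55.8 kcal/mol and misses by 0.2 kcal/mol: within the allowance. The 419 steps counted include this step.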